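The reactant `C[C:7](=O)[NH:1][C:4](C)(C)[O:2]O` holds an amide nitrogen, N1, between two carbons. On one side stands the acyl carbon C7, which carries a methyl group and the carbonyl oxygen. On the other side stands C4, which bears two methyl groups and the hydroperoxy group, attached through O2. The products are the imine `C[C:4](C)=[NH:1]` and the peracid `C[C:7](=O)[O:2]O`. Setting the two sides next to each other gives the list of changes: C7-O2 forms, N1-C7 breaks, C4-O2 breaks, and C4-N1 rises to a double bond. The four reacting atoms N1, C4, O2 and C7 close a ring of four atoms at the transition state.

The forecaster reasoned that a ring this small, the sacrifice of the amide's stabilisation and the cutting of two sigma bonds against one new sigma bond and one pi bond should make the climb costly. It reasoned that charge separation without a surrounding medium would add to the cost. The forecaster argued that C4 could take on iminium-like character as O2 departs, since it carries two methyl groups and the nitrogen. The forecaster judged the bond from C4 to O2 to be the weakest and most polarisable of those involved, so that it should be strongly stretched. The forecaster pictured O2 attacking C7 and giving that carbon tetrahedral character, which would lengthen the amide bond without severing it.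

The saddle point and the energies are the RGD1 data set's: electronic energies at B3LYP-D3/TZVP in the gas phase, each side as the set optimised it, each molecule on its own. The set assigned the saddle point to this reaction with a trained classifier and reports no path followed from it at a DFT level. Bond orders (Wiberg, IAO basis) and IAO charges are ours, at B3LYP-D3(BJ)/def2-SVP on the set's geometries.

The optimised saddle point has 1.78 Å for C7-O2 and 1.60 Å for N1-C7 and 2.21 Å for C4-O2 at the transition state. For the bond between the tertiary carbon and oxygen, the forecast of 2.20 Å for C4-O2 was 0.01 Å too short, which counts as a hit. The forecast of 1.62 Å for N1-C7 was 0.02 Å too long, which counts as a hit. How far has each bond come? In shares of the change in bond order, C4-O2 stands at 77% of its change in bond order, and N1-C7 stands at 38% of its change in bond order. The new bond can be set beside them: C7-O2 stands at 46% of its change in bond order. Turning to the two breaking bonds: the blind forecast that C4-O2 would be further along than N1-C7 at the transition state holds: at the transition state, C4-O2 is further along than N1-C7. In position, the transition state is central.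

The energies come next. The calculation finds a 50.4 kcal/mol barrier above the reactant. As to this height, the blind forecast of 55.0 kcal/mol for the barrier was 4.6 kcal/mol too high. Comparing the two sides yields a reaction energy that comes to 17.0 kcal/mol. The way back from imine and peracid has a 33.5 kcal/mol reverse barrier above the separate products.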